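The question is which bonds change in `C/[N:5]=[N+:6](\C)[N-:2]C.C1CC1[C:8]#[CH:4]>>C[N:5]1[N:6](C)[N:2](C)[C:8](C2CC2)=[CH:4]1`, and how high the barrier of this step is.

In `C/[N:5]=[N+:6](\C)[N-:2]C` a chain of three nitrogens runs N5, N6, N2, and each of them carries one methyl group. N5 at one end is double-bonded to N6, the middle atom N6 bears a formal positive charge, and N2 at the other end, singly bonded to N6, bears a formal negative charge. In `[CH:4]#[C:8]C1CC1` the triple bond C4-C8 stands at the end of the carbon chain: C4 carries one hydrogen, and C8 carries the cyclopropyl group, a three-membered carbon ring.

The product `C[N:5]1[CH:4]=[C:8](C2CC2)[N:2](C)[N:6]1C` shows where each end of the nitrogen chain goes: N5 is bonded to C4, and N2 is bonded to C8, so the methyl group on N2 stands next to the cyclopropyl group on C8. Two bonds form, N5-C4 and N2-C8, and no bond breaks. N5-N6 drops to a single bond. C4-C8, triple in the alkyne, is a double bond in the product, and C4 keeps its hydrogen. N6-N2 is drawn single on both sides of the arrow. The methyl groups stay on the nitrogens that carry them in the reactant, and none of the bonds of the cyclopropyl ring changes. The product carries no formal charge, and its five-membered ring runs N5, N6, N2, C8, C4 and back to N5.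

At the transition state the reacting atoms N5, N6, N2, C8 and C4 form a ring of five atoms. The remaining question is how high the barrier of this step stands.

No structure was relaxed in a solvent: each number there rests on single points at the gas-phase geometries and is set against the gas phase; energies are electronic, at B3LYP-D3(BJ)/def2-SVP, the barrier counted from the complex of the two partners; 0.5 kcal/mol or less counts as about the same. The calculation gives a barrier of 22.1 kcal/mol in the gas phase for this step. C8 keeps its cyclopropyl group through the step. In the conductor-like model acetonitrile raises the barrier by 2.0 kcal/mol and toluene raises it by 1.1 kcal/mol. N6 keeps its methyl group through the step. In SMD acetonitrile raises the barrier by 1.7 kcal/mol and toluene raises it by 0.5 kcal/mol: the second counts as about the same as in the gas phase. For toluene SMD leaves the barrier 0.6 kcal/mol below the conductor-like model's, the larger of the two gaps between the models. Charges are IAO charges. The labelled atoms are the chain nitrogens N5, N6 and N2 and the alkyne carbons C4 and C8, and at them N5-C4 and N2-C8 form, N5-N6 drops to a single bond, C4-C8 goes from a triple to a double bond, and N6-N2 stands single as drawn. The labelled atoms bear 0.22 e less charge, whatever its sign, at the transition state than at the reactant end of the path. Take 100 steps computed alike whose labelled atoms bear over 0.10 e less charge, signs aside, at the transition state: acetonitrile in the conductor-like model lowers the barrier in 30 of them, leaves it about the same in 35 and raises it in 35; this step is among the 35 with the higher barrier; in SMD acetonitrile raises this step's barrier.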